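What does exchanging a 4-pyridyl group for a nitro group do to a carboxylate that loses carbon dioxide as its ring opens? Start with the 4-pyridyl member as drawn, and read it from left to right: `Fc1cc2[c:7]([C:6](=[O:9])[O-:10])[n:4][o:3][c:1]2cc1-c1ccncc1>>[O:9]=[C:6]=[O:10].Fc1cc([C:7]#[N:4])[c:1]([O-:3])cc1-c1ccncc1`. The nitro member differs in that one group, and you can see it here: `[O:9]=[C:6]([O-:10])[c:7]1[n:4][o:3][c:1]2cc([N+](=O)[O-])c(F)cc12`. Both molecules carry a five-membered ring fused to a benzene ring. In that ring, C7 holds the carboxylate carbon C6, and the chain runs from C7 to N4, from N4 to O3, and from O3 to C1. In the step, C6-C7 breaks and N4-O3 breaks. You are left with carbon dioxide and a benzene ring bearing a cyano group, built from C7 and N4, with a negatively charged O3 on C1.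

Where is the change? The varied group stands on the benzene ring, one ring carbon away from C1. It sits on no atom that gains or loses a bond, and on no neighbour of one. Can a group placed there reach the barrier? Can it reach the two breaking bonds?

Take the energies now: what follows is electronic energy at ωB97M-V/def2-TZVP on geometries from B3LYP-D3(BJ)/ma-def2-SVP (with p functions on hydrogen) in a conductor-like polarizable continuum model of acetonitrile, with each barrier counted from the reactant at its lowest located minimum, wherever nothing else is named; the geometries were optimised in that medium too. So what happens to the barrier? Going from the nitro member to the 4-pyridyl member raises the barrier in electronic energy above the reactant at its lowest located minimum at ωB97M-V/def2-TZVP//B3LYP-D3(BJ)/ma-def2-SVP (with p functions on hydrogen) in a conductor-like polarizable continuum model of acetonitrile by 1.4 kcal/mol, from 27.5 kcal/mol to 28.9 kcal/mol.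

Now look at each transition state, one bond at a time. The bond orders are of Wiberg's kind, in the IAO basis, at B3LYP-D3(BJ)/ma-def2-SVP (with p functions on hydrogen). C1 carries O3, and the bond to ask about now is N4-O3, then C6-C7. How do you find those two bonds in the nitro member? N4-O3 is further along than C6-C7 at the transition state of the nitro member. And in the 4-pyridyl member? N4-O3 is further along than C6-C7 at the transition state of the 4-pyridyl member. Set the two members side by side, and the two members are about the same in the mean share of their change in bond order that the two breaking bonds have made, the share of its change in bond order that C6-C7 has made, the share of its change in bond order that N4-O3 has made and the synchronicity, all at the transition state. Where on the path does the saddle point stand? The transition state is central in both members.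

Where does the step end? The reaction energy in electronic energy between the separate, relaxed molecules of the two sides at ωB97M-V/def2-TZVP//B3LYP-D3(BJ)/ma-def2-SVP (with p functions on hydrogen) in a conductor-like polarizable continuum model of acetonitrile for the nitro member, -24.8 kcal/mol, is lower than that for the 4-pyridyl member, -22.3 kcal/mol.

And how do the barriers look at the level that made the geometries? The barrier in electronic energy above the reactant at its lowest located minimum at B3LYP-D3(BJ)/ma-def2-SVP (with p functions on hydrogen) in a conductor-like polarizable continuum model of acetonitrile for the 4-pyridyl member, 21.0 kcal/mol, is higher than that for the nitro member, 19.6 kcal/mol.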